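Let us look at what sits on the reacting atoms in `CC[C:6](C)=[N+:8]=[N-:1].c1coc([C:5]#[CH:3])n1>>CC[C@@:6]1(C)[N:8]=[N:1][CH:3]=[C:5]1c1ncco1`. C6 carries a methyl group and an ethyl group and is bonded to N8. N8 stands between C6 and N1, with the formal positive charge on N8 and the formal negative charge on the terminal N1. On the other molecule, C5 carries the oxazole ring, joined through the ring carbon between oxygen and nitrogen, and C3 carries a hydrogen. Partner A is `CC[C:6](C)=[N+:8]=[N-:1]`, which bears N1, C6 and N8, and partner B is `[CH:3]#[C:5]c1ncco1`, which bears C3 and C5.

As drawn, from left to right, this step is a 1,3-dipolar cycloaddition of a diazo compound to an alkyne.

On the board, two bonds form, C6-C5 and N1-C3. The drawn product has a ring of five atoms: C6, N8, N1, C3 and C5. In that product C6-N8 drops to a single bond and C5-C3 drops to a double bond.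

What can we reason from these drawings alone? From the structures one would expect the two alkyl groups to make C6 the electron-rich, nucleophilic end. The forecaster reasoned that the oxazole ring would withdraw electron density and leave C5 partly positive, and so mistook C5 for the electrophilic end of the alkyne, which with such an acceptor is the far carbon, C3. On that premise it expected the main orbital interaction to be donation from C6 into C5. N1 should be a weak nucleophile facing a carbon that, on the same mistaken premise, would be less eager to accept, and N1-C3 should trail. The forecaster concluded that C6-C5 would be the shorter forming bond at the transition state and the further along. The forecaster also thought that forming a quaternary carbon at C6 would weigh on the barrier.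

Now we go to the saddle point. The optimised structure has C6-C5 at 2.37 Å and N1-C3 at 2.29 Å at the transition state. The guess that C6-C5 would be the shorter forming bond does not hold. For the carbon-carbon contact, the forecast of 2.25 Å for C6-C5 was 0.12 Å too short, which counts as a hit. The forecast of 2.45 Å for N1-C3 was 0.16 Å too long. We can set these beside the finished ring, which has a C6-C5 distance of 1.51 Å at the product end of the path and an N1-C3 distance of 1.42 Å.

We need bond orders next, and by bond order is meant the Wiberg bond order in the IAO basis, by charge the IAO charge, at B3LYP-D3(BJ)/def2-SVP. How far has each new bond come? C6-C5 has made 24% of its change in bond order at the transition state, and N1-C3 has made 22% of its change in bond order. Setting the two side by side, the blind forecast that C6-C5 would be further along than N1-C3 at the transition state does not hold: C6-C5 and N1-C3 are about equally far along at the transition state. Among the bonds already drawn, the structure has a C6-N8 bond order of 1.33 at the transition state, a C5-C3 bond order of 2.49 and an N8-N1 bond order of 2.27. The path has a single stage, and the transition state is early.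

Which way does charge move between the two molecules? Partner A has given up 0.17 e of charge at the transition state, and partner B has taken up 0.17 e of charge at the transition state.

Before we put up any energy, we fix the convention: unless something else is named, an energy here is a free energy (low modes after Grimme, 1 M) at ωB97M-V/def2-TZVP on geometries from B3LYP-D3(BJ)/def2-SVP in the gas phase and a barrier is counted from the complex of the two partners. What does it cost to bend each partner into shape? The electronic distortion energy of partner A at B3LYP-D3(BJ)/def2-SVP in the gas phase, 12.2 kcal/mol, is larger than that of partner B, 10.6 kcal/mol. Beside that cost we write an electronic interaction energy of -20.7 kcal/mol between the two distorted partners at the transition state at B3LYP-D3(BJ)/def2-SVP in the gas phase.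

How high is the climb from the complex? The calculation gives a barrier of 13.8 kcal/mol at ωB97M-V/def2-TZVP//B3LYP-D3(BJ)/def2-SVP in the gas phase, in free energy (low modes after Grimme, 1 M), above the complex of the two partners. The blind forecast of 25.0 kcal/mol for the barrier in free energy (low modes after Grimme, 1 M) above the complex of the two partners at ωB97M-V/def2-TZVP//B3LYP-D3(BJ)/def2-SVP in the gas phase was 11.2 kcal/mol too high. Where does the step end? The path closes with a reaction energy of -54.3 kcal/mol at ωB97M-V/def2-TZVP//B3LYP-D3(BJ)/def2-SVP in the gas phase, in free energy (low modes after Grimme, 1 M), between the minima at the two ends of the path.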